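How much does it cost one silicon atom to take on both another silicon atom and that atom's hydrogen?

I start with the drawing: `C[Si:9]Cl.C[SiH:2](C)c1ccccc1F>>C[Si@H:9](Cl)[Si:2](C)(C)c1ccccc1F`. As drawn, from left to right, this step is an insertion of a silylene into the Si-H bond of a hydrosilane. The silylene in this step bears a chlorine atom on its silicon. I fix the names: partner A is `C[Si:9]Cl`, which bears Si9, and partner B is `C[SiH:2](C)c1ccccc1F`, which bears Si2 and H2.

Now I read off the bonds. Si9-Si2 forms. Si9-H2 forms. Si2-H2 breaks. Si9 carries a methyl group and a chlorine atom. Si2 carries two methyl groups and a benzene ring with a fluorine atom on it. The ring keeps all its bonds. That leaves me with open questions. What do the three bonds look like at the saddle point? Which partner gives up electrons? Which partner pays for the distortion?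

I go to the geometry. The optimised saddle point has Si9-Si2 at 2.41 Å and Si9-H2 at 1.65 Å and Si2-H2 at 1.79 Å at the transition state. I need the ends of the path for scale. Si2-H2 starts from an Si2-H2 distance of 1.54 Å at the reactant end of the path. The two new bonds end at an Si9-Si2 distance of 2.35 Å at the product end of the path and an Si9-H2 distance of 1.49 Å.

Next, how far has each bond come? The bond orders are of Wiberg's kind, in the IAO basis and the charges are IAO charges, at B3LYP-D3(BJ)/def2-SVP. I write down a bond order of 0.62 for Si9-Si2 at the transition state, a bond order of 0.62 for Si9-H2 and a bond order of 0.31 for Si2-H2. On average the three forming and breaking bonds stand at 57% of their change in bond order. For the hydrogen, at the transition state, Si9-H2 and Si2-H2 are about equally far along. Where on the way does this point lie? This is a central transition state. How does the path get there? Here along the path the bonds change in one stage.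

What moves in the saddle point itself? The calculation finds a single imaginary frequency of 321i cm-1. Si2-H2 makes up 83% of the stretching of the three forming and breaking bonds in the imaginary mode.

Now the electrons. Partner B has given up 0.15 e of charge at the transition state, and partner A has taken up 0.15 e of charge at the transition state. Which orbital pair lies closer? The gap from the HOMO of partner B to the LUMO of partner A at B3LYP-D3(BJ)/def2-SVP, 4.2 eV, is smaller than the gap from the HOMO of partner A to the LUMO of partner B at B3LYP-D3(BJ)/def2-SVP, 5.7 eV.

I turn to energies. The level is ωB97X-D/def2-SVP//B3LYP-D3(BJ)/def2-SVP in the gas phase, the energies are given in electronic energy and a barrier is counted from the separated molecules, unless something else is named. What does bending each partner into shape cost? The electronic distortion energy of partner A at B3LYP-D3(BJ)/def2-SVP in the gas phase, 2.2 kcal/mol, is smaller than that of partner B, 25.0 kcal/mol. Against that cost stands an electronic interaction energy of -26.5 kcal/mol between the two distorted partners at the transition state at B3LYP-D3(BJ)/def2-SVP in the gas phase.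

So how high is the pass? Its height comes out as a barrier of 9.9 kcal/mol at ωB97X-D/def2-SVP//B3LYP-D3(BJ)/def2-SVP in the gas phase, in electronic energy, above the complex of the two partners. The same saddle point also stands at a barrier of 1.0 kcal/mol at ωB97X-D/def2-SVP//B3LYP-D3(BJ)/def2-SVP in the gas phase, in electronic energy, above the separated molecules. One caution: in a basis of this size each partner borrows the other's basis functions once the two are close, which lowers the complex and the transition state by a few kcal/mol against the separated molecules (basis-set superposition).

Where does the step end? It ends with a reaction energy of -48.8 kcal/mol at ωB97X-D/def2-SVP//B3LYP-D3(BJ)/def2-SVP in the gas phase, in electronic energy, between the separate, relaxed molecules of the two sides.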